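Look at the two molecules before you think about any energy. The diene `[CH2:1]=[CH:3]/[CH:4]=[CH:7]/F` carries a fluorine on C7, while its other end, C1, is a plain methylene carbon. The partner `[CH2:9]=[C:6](C)C(C)=O` has an acetyl group and a methyl group on C6, and C9 is a methylene carbon. Which bonds must appear? C1-C6 forms and C7-C9 forms, and the product `CC(=O)[C@@:6]1(C)[CH2:1][CH:3]=[CH:4][C@H:7](F)[CH2:9]1` is a six-membered ring. C3-C4 rises to a double bond. C1-C3 drops to a single bond, C4-C7 drops to a single bond and C6-C9 drops to a single bond. The path we follow is the exo one, with the acetyl carbonyl group s-cis to the C6-C9 double bond.

What would you guess from the drawing alone? The forecaster reasoned that the acetyl group should help the addition, but that the methyl group on C6 should undo part of this help. It thought that the fluorine would do next to nothing for the barrier. The forecaster judged that this orientation is the less well paired one and that the exo approach would forgo some stabilisation, so it expected a barrier above that of an unsubstituted pair. For the reaction energy the forecaster argued that exchanging two pi bonds for two sigma bonds should release much energy, and that the quaternary centre and the lost conjugation of the enone would trim the release.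

Now the convention: barriers are counted from the separated molecules; unless something else is named they are given in electronic energy, in the gas phase, at ωB97M-V/def2-TZVP//B3LYP-D3(BJ)/def2-SVP. For this saddle point you obtain a barrier in electronic energy above the separated molecules at ωB97M-V/def2-TZVP//B3LYP-D3(BJ)/def2-SVP in the gas phase that comes to 19.2 kcal/mol. On the height of the climb, the blind forecast of 23.0 kcal/mol for the barrier in electronic energy above the separated molecules at ωB97M-V/def2-TZVP//B3LYP-D3(BJ)/def2-SVP in the gas phase lies 3.8 kcal/mol over the calculated value. The blind forecast of -36.0 kcal/mol for the reaction energy in electronic energy between the separate, relaxed molecules of the two sides at ωB97M-V/def2-TZVP//B3LYP-D3(BJ)/def2-SVP in the gas phase lies 9.0 kcal/mol over the calculated value.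

How does that figure change with the kind of energy? The zero-point step comes next: going from electronic energy to electronic energy with zero-point energy at B3LYP-D3(BJ)/def2-SVP in the gas phase raises the barrier, counted from the separated molecules, by 1.7 kcal/mol. The enthalpy of activation is the difference in enthalpy between the saddle point and the starting molecules, thermal terms included. Here going from electronic energy to enthalpy at B3LYP-D3(BJ)/def2-SVP in the gas phase moves the barrier, counted from the separated molecules, by 0.8 kcal/mol, which counts as about the same. Then comes the free energy: going from electronic energy to free energy (harmonic, 1 atm) at B3LYP-D3(BJ)/def2-SVP in the gas phase raises the barrier, counted from the separated molecules, by 15.0 kcal/mol. With the other treatment of the low modes, the same saddle point has a barrier in free energy (low modes after Grimme, 1 atm) above the separated molecules at ωB97M-V/def2-TZVP//B3LYP-D3(BJ)/def2-SVP in the gas phase that comes to 34.7 kcal/mol. Change the standard state as well and you arrive at a barrier in free energy (low modes after Grimme, 1 M) above the separated molecules at ωB97M-V/def2-TZVP//B3LYP-D3(BJ)/def2-SVP in the gas phase that comes to 32.8 kcal/mol.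

What do other levels say of the same geometries? Side by side, on the geometries optimised at B3LYP-D3(BJ)/def2-SVP, the saddle point's and those of the minima on both sides, the barrier in electronic energy above the separated molecules in the gas phase comes to 12.3 kcal/mol at B3LYP-D3(BJ)/def2-SVP, 16.3 kcal/mol at M06-2X/6-311+G(d,p), 14.4 kcal/mol at M06-2X/6-31G(d) and 19.2 kcal/mol at ωB97M-V/def2-TZVP. As shifts, set against B3LYP-D3(BJ)/def2-SVP, M06-2X/6-31G(d)//B3LYP-D3(BJ)/def2-SVP raises the barrier, counted from the separated molecules, by 2.1 kcal/mol, both in electronic energy in the gas phase. With the other basis set, set against B3LYP-D3(BJ)/def2-SVP, M06-2X/6-311+G(d,p)//B3LYP-D3(BJ)/def2-SVP raises the barrier, counted from the separated molecules, by 4.0 kcal/mol, both in electronic energy in the gas phase.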